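Notes on the nitrile sulfide step, for later me. At the reactant end each bond still stands as drawn on the left of this reaction: `COC(=O)c1cccc([C:9]#[N+:3][S-:4])c1.Cl[C:6]#[CH:8]>>COC(=O)c1cccc(-[c:9]2[n:3][s:4][cH:8][c:6]2Cl)c1`. As drawn, from left to right, this step is a 1,3-dipolar cycloaddition of a nitrile sulfide to an alkyne.

Two molecules go in. The first is `COC(=O)c1cccc([C:9]#[N+:3][S-:4])c1`: a benzene ring with the ester group on one carbon and, meta to it, a carbon that carries the chain of three atoms C9, N3 and S4. C9 is triple-bonded to N3, and N3 is bonded to S4. N3 carries the formal plus charge and S4 the formal minus charge. The second is the alkyne `[CH:8]#[C:6]Cl`: C6 bears the chlorine, C8 bears the hydrogen, and a triple bond joins the two.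

Now read across the arrow. C9 has to bond to C6, and S4 has to bond to C8, so C9-C6 forms and S4-C8 forms. The drawn product `COC(=O)c1cccc(-[c:9]2[n:3][s:4][cH:8][c:6]2Cl)c1` has a five-membered ring of three carbons, one nitrogen and one sulfur. In that ring C9 keeps the benzene ring, C6 keeps the chlorine and C8 keeps the hydrogen. C9-N3 and C6-C8 are drawn triple on the left and stand as ring bonds on the right.

Two conventions to keep straight for everything below. Bond orders are Wiberg bond orders in the IAO basis and charges are IAO charges. Unless something else is named, an energy here is an electronic energy at B3LYP-D3(BJ)/def2-SVP in the gas phase, and a barrier is counted from the complex of the two partners. The path has a single stage.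

Where does the transition state lie? The transition state lies at 22% of the stretch of the path in which the bonds change. Judged by how far the bond changes have come, the transition state is early.

How far apart do C9 and C6 stand there, and S4 and C8? 22% into the stretch of the path in which the bonds change, the electronic energy at B3LYP-D3(BJ)/def2-SVP in the gas phase stands at 16.3 kcal/mol above the complex of the two partners; C9-C6 is 2.38 Å long (bond order 0.21), S4-C8 is 2.67 Å long (0.25).

How high is the climb? The calculation gives a barrier in electronic energy above the complex of the two partners at B3LYP-D3(BJ)/def2-SVP in the gas phase that comes to 16.3 kcal/mol. Beside it stands a barrier in electronic energy above the complex of the two partners at ωB97M-V/def2-TZVP//B3LYP-D3(BJ)/def2-SVP in the gas phase that comes to 18.0 kcal/mol.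

How long are C9-C6 and S4-C8 near the close of the stretch? 98% into the stretch of the path in which the bonds change, the electronic energy at B3LYP-D3(BJ)/def2-SVP in the gas phase stands at 64.5 kcal/mol below the complex of the two partners; C9-C6 is 1.47 Å long (bond order 1.15), S4-C8 is 1.88 Å long (1.11).

The point at 98% of that stretch is not the path's end: its energy stands 11.8 kcal/mol above the minimum at the product end of the path. The step carries a -76.3 kcal/mol reaction energy in electronic energy between the minima at the two ends of the path at B3LYP-D3(BJ)/def2-SVP in the gas phase. On the same geometries the more reliable ωB97M-V/def2-TZVP gives this step a reaction energy of -85.3 kcal/mol.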